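What can be claimed before any number is in hand? Only what the drawing shows, so start there: `O=C1CC[N+:6](=[CH2:7])[N-:1]1.C[C:3]#[C:5]CO>>C[C:3]1=[C:5](CO)[N:1]2C(=O)CC[N:6]2[CH2:7]1`. That is the hydroxymethyl member. The ethyl member has the same ring partner, `[CH2:7]=[N+:6]1CCC(=O)[N-:1]1`, and takes `C[C:3]#[C:5]CC` as its alkyne. In the ring partner, N6 carries the formal positive charge, N1 carries the formal negative charge, and C7 is a methylene end double-bonded to N6. In both alkynes, C3 bears a methyl group and C5 bears the group that varies. Both groups join C5 through a methylene carbon. The atom beyond that carbon is oxygen in the hydroxymethyl group and carbon in the ethyl group.

Two new bonds are drawn, C7-C3 and N1-C5, while C7-N6 drops to a single bond and C3-C5 drops from a triple to a double bond. The varied group therefore sits directly on C5, an atom that gains a bond. Its neighbour C3 gains the other bond. Does a change beyond the methylene carbon reach the barrier at all? If it does, does the transition state show it, and does the end of the step show it too?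

Energies need a convention. Unless the sentence names something else, read every energy as electronic energy at ωB97M-V/def2-TZVP on geometries from B3LYP-D3(BJ)/def2-SVP in the gas phase and every barrier as measured from the separated molecules. Now the barrier itself: going from the ethyl member to the hydroxymethyl member lowers the barrier in electronic energy above the separated molecules at ωB97M-V/def2-TZVP//B3LYP-D3(BJ)/def2-SVP in the gas phase by 4.8 kcal/mol, from 11.3 kcal/mol to 6.5 kcal/mol.

A gap in barriers gives no picture of the saddle points, and those have to be inspected member by member. The charges are IAO charges and the bond orders are of Wiberg's kind, in the IAO basis, at B3LYP-D3(BJ)/def2-SVP. Where on the path does each saddle point lie? The transition state is early in both members.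

The bond to ask about is N1-C5, on the changed atom. How far has it come in each member? How far has C7-C3 come, one atom away from the group? What charges do the four reacting atoms carry, and how evenly do the two new bonds form? The two members are about the same in the mean share of their change in bond order that the two forming bonds have made, the charge on C7, the charge on N1, the charge on C3, the charge on C5 and the synchronicity, all at the transition state.

That leaves the far end of the step. The hydroxymethyl member closes to `CC1=C(CO)N2C(=O)CCN2C1`, the ethyl member to `CCC1=C(C)CN2CCC(=O)N12`. Where does each one end? The reaction energy in electronic energy between the separate, relaxed molecules of the two sides at ωB97M-V/def2-TZVP//B3LYP-D3(BJ)/def2-SVP in the gas phase for the ethyl member, -58.9 kcal/mol, is higher than that for the hydroxymethyl member, -63.8 kcal/mol.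

One check remains for a sceptic: how do the two barriers look at the level of the geometries? The barrier in electronic energy above the separated molecules at B3LYP-D3(BJ)/def2-SVP in the gas phase for the hydroxymethyl member, 0.5 kcal/mol, is lower than that for the ethyl member, 6.7 kcal/mol.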